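Before you hear any result, read the drawing with me: `COc1cccc([C:7](=[O:10])[CH:3]=[C:5]=[O:4])c1.[CH:6]#[CH:1]>>COc1cccc(-[c:7]2[o:10][cH:6][cH:1][c:5](=[O:4])[cH:3]2)c1`. The forecaster reasoned at once that O10, C7, C3 and C5 would act as one four-atom unit and that C1 and C6 would be the two-carbon unit. As drawn, from left to right, this step is a [4+2] cycloaddition of an alpha-oxoketene with an alkyne to a 4H-pyran-4-one. Partner A is `COc1cccc([C:7](=[O:10])[CH:3]=[C:5]=[O:4])c1`, which bears C3, O4, C5, C7 and O10, and partner B is `[CH:6]#[CH:1]`, which bears C1 and C6. Now read off what the drawing gives you for free. The aryl ring with its methoxy group stands on C7, and C3 lies between C7 and C5. Two new bonds form, O10-C6 and C5-C1. The product carries a six-membered ring.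

Suppose you had nothing else to go on. Where should the transition state lie on the path? The forecaster judged the step strongly downhill, and it expected an early transition state.

Which end should bond more strongly at that point? The forecaster argued that C5 would be the most electrophilic site in the system. It reasoned that acetylene would attack there first. O10 was thought to be a weak nucleophile. It would be drawn in only once the carbon-carbon bond had started to build charge. So C5-C1 should stand near a typical partly formed carbon-carbon bond, and O10-C6 should remain a much longer, loosely bonding contact.

How high should the barrier be? The forecaster judged acetylene a poor partner. It expected that to push the barrier up, and it expected the reactive ketene to hold the barrier down.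

Now turn to the calculation. What does the saddle point look like? The optimised structure has a single imaginary frequency of 469i cm-1, and the path runs in one stage.

Take the new carbon-carbon bond. The saddle point has C5-C1 measuring 2.09 Å at the transition state. The forecast of 2.05 Å for C5-C1 is 0.04 Å shorter than the calculated value and counts as a hit. For scale, the path ends with C5-C1 measuring 1.47 Å at the product end of the path.

Go over to the oxygen side of the ring. The saddle point there has O10-C6 measuring 2.17 Å at the transition state. The forecast of 2.65 Å for O10-C6 is 0.48 Å longer than the calculated value. The path ends with O10-C6 measuring 1.35 Å at the product end of the path. And what moves in the imaginary mode? Of the stretching of the two forming bonds in the imaginary mode, C5-C1 makes up 72%.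

Turn from lengths to bonding: charges are IAO charges and bond orders are Wiberg bond orders in the IAO basis, at B3LYP-D3(BJ)/def2-SVP. The two forming bonds show C5-C1 with a bond order of 0.32 at the transition state and O10-C6 with a bond order of 0.20. Inside partner A, the saddle point has C7-C3 with a bond order of 1.21, C3-C5 with a bond order of 1.44 and O10-C7 with a bond order of 1.58. Partner B, at the same point, has C6-C1 with a bond order of 2.55. Put these on a scale from start to finish: C5-C1 stands at 30% of its change in bond order, and O10-C6 stands at 17% of its change in bond order. On average the two forming bonds stand at 23% of their change in bond order. So where on the path are you? The blind forecast that the transition state would be early holds: the saddle point is early.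

Which way has charge moved by then? Partner B has given up 0.12 e of charge at the transition state, and partner A has taken up 0.12 e of charge at the transition state. What about the orbitals of the free molecules? Partner A brings the HOMO of partner A at -6.4 eV at B3LYP-D3(BJ)/def2-SVP and the LUMO of partner A at -1.8 eV at B3LYP-D3(BJ)/def2-SVP. Partner B brings the HOMO of partner B at -8.0 eV at B3LYP-D3(BJ)/def2-SVP and the LUMO of partner B at 1.0 eV at B3LYP-D3(BJ)/def2-SVP. The gap from the HOMO of partner A to the LUMO of partner B at B3LYP-D3(BJ)/def2-SVP, 7.4 eV, is larger than the gap from the HOMO of partner B to the LUMO of partner A at B3LYP-D3(BJ)/def2-SVP, 6.2 eV.

Now for the energies. What follows is electronic energy at ωB97M-V/def2-TZVP on geometries from B3LYP-D3(BJ)/def2-SVP in the gas phase wherever nothing else is named, with each barrier counted from the separated molecules. Between the two sides of the drawing stands a reaction energy in electronic energy between the separate, relaxed molecules of the two sides at ωB97M-V/def2-TZVP//B3LYP-D3(BJ)/def2-SVP in the gas phase that comes to -56.5 kcal/mol.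

What does it cost to bend the two molecules into their saddle-point shapes, and what do you get back? The 16.7 kcal/mol of electronic energy to distort partner A, the 7.9 kcal/mol of electronic energy to distort partner B and the electronic interaction energy of -8.9 kcal/mol between them add up to the barrier of 15.7 kcal/mol in electronic energy above the separated molecules at B3LYP-D3(BJ)/def2-SVP in the gas phase.

And the barrier itself? The calculation arrives at a barrier in electronic energy above the separated molecules at ωB97M-V/def2-TZVP//B3LYP-D3(BJ)/def2-SVP in the gas phase that comes to 23.7 kcal/mol. The blind forecast of 22.0 kcal/mol for the barrier in electronic energy above the separated molecules at ωB97M-V/def2-TZVP//B3LYP-D3(BJ)/def2-SVP in the gas phase lies 1.7 kcal/mol under the calculated value and counts as a hit.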